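On the left of `CO[CH:4]=[C:9]=O.C1C[CH:3]=[CH:8]O1>>CO[C@@H:4]1[C:9](=O)[C@@H:8]2OCC[C@H:3]12`, a methoxy group sits on C4 of one molecule and a ring oxygen sits on C8 of the other. The step drawn here, read from left to right, is a [2+2] cycloaddition of a ketene with an alkene to a cyclobutanone.

The ketene is `CO[CH:4]=[C:9]=O`. Its C4 carries the methoxy oxygen and one hydrogen, and a double bond joins it to C9. C9 carries no hydrogen: besides C4 it is bonded to its own oxygen, by another double bond, so two double bonds meet at this carbon. The alkene is `C1C[CH:3]=[CH:8]O1`, a five-membered ring of one oxygen and four carbons. C3 and C8 are the two ring carbons joined by the double bond, and each bears one hydrogen. C8 is bonded directly to the ring oxygen. C3 is bonded to a ring methylene group, and another methylene group links that one to the ring oxygen. Neither methylene group takes part in a bond change as drawn.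

Two bonds form between the partners. C4-C3 forms, joining the methoxy-bearing carbon of the ketene to the alkene carbon that bears the methylene group. C9-C8 forms, joining the central carbon of the ketene to the alkene carbon that bears the ring oxygen. C4-C9 drops to a single bond, and C8-C3 drops to a single bond. The carbon-oxygen double bond at C9 stands in the drawing on both sides.

The product, `CO[C@@H:4]1[C:9](=O)[C@@H:8]2OCC[C@H:3]12`, has a new four-membered ring of C4, C9, C8 and C3, fused to the five-membered ring through C8-C3. C9 is now a ketone carbon, C4 bears the methoxy group and one hydrogen, and the drawing fixes the configuration at C3, C4 and C8.

Both barriers count from the separated molecules, at B3LYP-D3(BJ)/def2-SVP, with geometries and harmonic frequencies of that level, as ideal gases at 298.15 K and 1 atm each; in this class two molecules meet at the saddle point. A Gibbs free energy of activation adds to the electronic barrier the changes in zero-point energy, thermal enthalpy and, times minus the temperature, entropy. In electronic energy 9.8 kcal/mol, in free energy 24.5 kcal/mol: this reaction's correction comes to +14.7 kcal/mol. Two molecules become one unit at the saddle point, so free motion turns into vibration: the entropy term alone comes to +13.9 kcal/mol. 86 reactions of the class are counted: their median correction is +14.1 kcal/mol, and four of five run from +12.9 kcal/mol to +14.9 kcal/mol; here it lies inside that range. Adding 14.1 kcal/mol to the electronic barrier of each of these reactions gave the one in free energy to within 1.2 kcal/mol in at least four cases in five: the margin to keep. This reaction's own sum, 23.9 kcal/mol, misses the computed 24.5 kcal/mol by 0.6 kcal/mol: inside the margin.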